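We put the step on the board, `c1ccc([N+:1](=[CH2:9])[O-:7])cc1.C[Se][CH:2]=[CH2:8]>>C[Se][C@H:2]1[CH2:9][N:1](c2ccccc2)[O:7][CH2:8]1`, and look first at what sits on the reacting atoms. N1 carries the phenyl group and the formal positive charge, and it is joined to O7, which carries the formal negative charge. C9 is a bare methylene end, doubly bonded to N1. On the other partner C2 carries the methylseleno group, and C8 is the bare methylene end of the double bond.

Reading across the arrow, C9-C2 forms and O7-C8 forms, and a five-membered ring of C2, C9, N1, O7 and C8 closes. C9-N1 drops to a single bond and C2-C8 drops to a single bond.

The step drawn here, read from left to right, is a 1,3-dipolar cycloaddition of a nitrone to an alkene.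

What should this climb cost, judging from the structures alone? The forecaster reasoned that the selenium substituent would activate the alkene somewhat. The forecaster expected the phenyl group on nitrogen to lower the reactivity of the dipole slightly. The climb should then come out somewhat below that of an unactivated alkene. And what of the overall energy change? The forecaster expected a clearly exothermic step because two strong new bonds would replace two weaker pi bonds. It reasoned that the lost conjugation between the dipole and the phenyl ring would temper that gain.

Now we need one convention for the board: energies are given in electronic energy at ωB97M-V/def2-TZVP//B3LYP-D3(BJ)/def2-SVP in the gas phase and a barrier is counted from the separated molecules, unless something else is named. Our first entry for this saddle point is an 11.3 kcal/mol barrier at ωB97M-V/def2-TZVP//B3LYP-D3(BJ)/def2-SVP in the gas phase, in electronic energy, above the separated molecules. On the height of the climb, the blind forecast of 14.0 kcal/mol for the barrier in electronic energy above the separated molecules at ωB97M-V/def2-TZVP//B3LYP-D3(BJ)/def2-SVP in the gas phase proved 2.7 kcal/mol too high.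

Next on the board comes a 12.9 kcal/mol barrier at ωB97M-V/def2-TZVP//B3LYP-D3(BJ)/def2-SVP in the gas phase, in electronic energy with zero-point energy, above the separated molecules.

Enthalpy is the next kind of energy to consider. The enthalpy of activation is the heat taken up, at constant pressure, in bringing the starting molecules to the saddle point. For our step we write a 12.3 kcal/mol barrier at ωB97M-V/def2-TZVP//B3LYP-D3(BJ)/def2-SVP in the gas phase, in enthalpy, above the separated molecules.

Moving to free energy, we reach a 25.7 kcal/mol barrier at ωB97M-V/def2-TZVP//B3LYP-D3(BJ)/def2-SVP in the gas phase, in free energy (harmonic, 1 atm), above the separated molecules. Treating the low modes after Grimme gives a 26.8 kcal/mol barrier at ωB97M-V/def2-TZVP//B3LYP-D3(BJ)/def2-SVP in the gas phase, in free energy (low modes after Grimme, 1 atm), above the separated molecules. The standard state is the next thing we vary, and here we write a 23.8 kcal/mol barrier at ωB97M-V/def2-TZVP//B3LYP-D3(BJ)/def2-SVP in the gas phase, in free energy (harmonic, 1 M), above the separated molecules. Its counterpart is a 24.9 kcal/mol barrier at ωB97M-V/def2-TZVP//B3LYP-D3(BJ)/def2-SVP in the gas phase, in free energy (low modes after Grimme, 1 M), above the separated molecules.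

So far every count has started at the separated molecules. Let us now start at the minimum at the reactant end of the path, where the two partners sit as a complex. From there we read a 17.5 kcal/mol barrier at ωB97M-V/def2-TZVP//B3LYP-D3(BJ)/def2-SVP in the gas phase, in electronic energy, above the complex of the two partners. The same starting point in free energy gives a 20.5 kcal/mol barrier at ωB97M-V/def2-TZVP//B3LYP-D3(BJ)/def2-SVP in the gas phase, in free energy (harmonic, 1 M), above the complex of the two partners.

How far apart do the two zeros lie? Counted from the complex of the two partners the barrier in electronic energy at B3LYP-D3(BJ)/def2-SVP in the gas phase is 8.1 kcal/mol higher than counted from the separated molecules. The depth of the complex is no sharp number here: in a double-zeta basis close partners borrow each other's basis functions, and that lowers both the complex and the transition state by a few kcal/mol against the separated molecules.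

That leaves the question of where the step leads. The path has a reaction energy of -32.2 kcal/mol at ωB97M-V/def2-TZVP//B3LYP-D3(BJ)/def2-SVP in the gas phase, in electronic energy, between the minima at the two ends of the path. The same path has a reaction energy of -27.8 kcal/mol at B3LYP-D3(BJ)/def2-SVP in the gas phase, in electronic energy, between the minima at the two ends of the path. The two sides show a reaction energy of -38.4 kcal/mol at ωB97M-V/def2-TZVP//B3LYP-D3(BJ)/def2-SVP in the gas phase, in electronic energy, between the separate, relaxed molecules of the two sides. The blind forecast of -25.0 kcal/mol for the reaction energy in electronic energy between the separate, relaxed molecules of the two sides at ωB97M-V/def2-TZVP//B3LYP-D3(BJ)/def2-SVP in the gas phase proved 13.4 kcal/mol too high.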